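Student: Two molecules of one ketene join in this step; which bonds change between which atoms, and what can I say about its barrier?

Tutor: Start from the drawing, where the groups on the reacting atoms can be read directly: `C[CH:1]=[C:6]=O.CC=[C:8]=[O:3]>>C/C=[C:8]1/[C@H:1](C)[C:6](=O)[O:3]1`. As drawn, from left to right, this step is a [2+2] cycloaddition of two ketenes to a 4-alkylidene beta-lactone (the diketene type). Both partners are the same compound, `CC=C=O`, and the labels tell the two molecules apart. One molecule is labelled `C[CH:1]=[C:6]=O`. Its C1 carries a methyl group and a hydrogen and is double-bonded to C6. C6 has only two neighbours, C1 and an oxygen, and it is double-bonded to each of them. The other molecule is labelled `CC=[C:8]=[O:3]`. Its C8 is the oxygen-bearing carbon of the ketene, double-bonded to O3 on one side and, on the other, to a carbon that carries a methyl group and a hydrogen.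

Now read across the arrow. One ketene reacts through its carbon-carbon double bond, the other through its carbon-oxygen double bond. Two bonds form. C1-C8 forms between the methyl-bearing carbon of one ketene and the oxygen-bearing carbon of the other. C6-O3 forms between the oxygen-bearing carbon of the one and the oxygen of the other. C1-C6 drops to a single bond, and C8-O3 drops to a single bond.

The product, `C/C=[C:8]1\[O:3][C:6](=O)[C@H:1]1C`, has a new four-membered ring made of C1, C6, O3 and C8. In it, C8 bears the carbon-carbon double bond outside the ring, C1 is a stereocentre with its methyl group and hydrogen, C6 is a carbonyl carbon, and O3 is the ring oxygen.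

Gas phase, electronic energies, barriers from the separated molecules; the geometries come from B3LYP-D3(BJ)/def2-SVP. At M06-2X/def2-TZVP this step's barrier is 18.6 kcal/mol, at ωB97M-V/def2-TZVP 17.9 kcal/mol: a move by -0.7 kcal/mol. Among the 266 steps of its class computed alike the median move is -0.9 kcal/mol; between -1.8 kcal/mol and -0.3 kcal/mol lie eight of ten: this step lies inside that span. For a next step of this class computed alike: add the class's median to the barrier at M06-2X/def2-TZVP and allow for 0.9 kcal/mol: so near the sum came to the barrier at ωB97M-V/def2-TZVP in eight of ten or more of these steps. Tried on this step: 17.7 kcal/mol expected, 17.9 kcal/mol found at ωB97M-V/def2-TZVP: off by 0.2 kcal/mol, inside the allowance.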